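`C1CC1[NH2+:6][BH3-:9].COC(OC)[CH:7]=[O:1]`

Your question: what happens to this reduction of an aldehyde when the group on the carbonyl carbon C7 is changed from dimethoxymethyl to 3-fluorophenyl?

Let us begin with the drawing. One of the two reactions is written `C1CC1[NH2+:6][BH3-:9].COC(OC)[CH:7]=[O:1]>>C1CC1[NH:6][BH2:9].COC(OC)[CH2:7][OH:1]`. The reducing partner is `[BH3-:9][NH2+:6]C1CC1`: N6 carries a cyclopropyl ring, H6 and B9, and B9 carries H9. In the aldehyde `COC([CH:7]=[O:1])OC`, C7 is doubly bonded to O1 and carries the dimethoxymethyl group. The other aldehyde, `[O:1]=[CH:7]c1cccc(F)c1`, has a 3-fluorophenyl ring in that place. Two bonds form, H6-O1 and H9-C7, and two break, H6-N6 and B9-H9. The group that varies sits directly on C7, one end of the new bond H9-C7.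

Now, what might one have said from the structures alone? The forecaster reasoned that hydride delivery to C7 would be the demanding part. It reasoned that the ring of the 3-fluorophenyl member would stabilise the carbonyl by conjugation, and that this conjugation would be lost as C7 became tetrahedral. The forecaster judged that the fluorine would make up for only part of this. It argued that the two oxygens on the carbon next to C7 should pull electron density away and leave C7 more eager to accept hydride. The forecaster expected the dimethoxymethyl member to have the lower barrier, and it guessed at the size of the gap too.

What follows is electronic energy at ωB97M-V/def2-TZVP on geometries from B3LYP-D3(BJ)/def2-SVP in the gas phase, with each barrier counted from the separated molecules, wherever nothing else is named. The blind forecast that the dimethoxymethyl member would have the lower barrier holds: the barrier in electronic energy above the separated molecules at ωB97M-V/def2-TZVP//B3LYP-D3(BJ)/def2-SVP in the gas phase for the dimethoxymethyl member, 0.2 kcal/mol, is lower than that for the 3-fluorophenyl member, 5.2 kcal/mol. On the size of the gap, the blind forecast of 3.0 kcal/mol for the gap by which the dimethoxymethyl member would lie below the other, both barriers taken in electronic energy above the separated molecules at ωB97M-V/def2-TZVP//B3LYP-D3(BJ)/def2-SVP in the gas phase, came out 2.0 kcal/mol too small, which counts as a hit. Read from one member to the other, the barrier in electronic energy above the separated molecules at ωB97M-V/def2-TZVP//B3LYP-D3(BJ)/def2-SVP in the gas phase of the 3-fluorophenyl member lies 5.0 kcal/mol above that of the dimethoxymethyl member.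

Now look at each transition state. By bond order is meant the Wiberg bond order in the IAO basis, by charge the IAO charge, at B3LYP-D3(BJ)/def2-SVP. The transition state is early in both members.

The group sits on C7. Take the two bonds that carry H9. At the transition state of the dimethoxymethyl member, B9-H9 and H9-C7 are about equally far along, and B9-H9 and H9-C7 are about equally far along at the transition state of the 3-fluorophenyl member.

Then come the two bonds that carry H6. H6-O1 and H6-N6 are about equally far along at the transition state of the dimethoxymethyl member, and at the transition state of the 3-fluorophenyl member, H6-O1 and H6-N6 are about equally far along.

Now set the bonds of H9 against those of H6. H9-C7 is further along than H6-O1 at the transition state of the dimethoxymethyl member, and B9-H9 is further along than H6-N6 at the transition state of the dimethoxymethyl member. At the transition state of the 3-fluorophenyl member, H9-C7 is further along than H6-O1, and at the transition state of the 3-fluorophenyl member, H6-N6 is less advanced than B9-H9.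

What about the charges and the evenness of the bond changes? The two members are about the same in the mean share of their change in bond order that the four forming and breaking bonds have made, the charge on H6, the charge on N6, the charge on B9, the charge on H9, the charge on C7, the charge on O1 and the synchronicity, all at the transition state.

Where does the step end? For the whole step, the reaction energy in electronic energy between the separate, relaxed molecules of the two sides at ωB97M-V/def2-TZVP//B3LYP-D3(BJ)/def2-SVP in the gas phase for the 3-fluorophenyl member, -20.2 kcal/mol, is higher than that for the dimethoxymethyl member, -28.0 kcal/mol.

Taken at the level of the geometries themselves, the barrier in electronic energy above the separated molecules at B3LYP-D3(BJ)/def2-SVP in the gas phase for the dimethoxymethyl member, -7.9 kcal/mol, is lower than that for the 3-fluorophenyl member, -0.3 kcal/mol.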